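Read the groups off the structures with me: `C[S@@:7]([CH2:6][C:3](c1cccc(F)c1)=[CH2:2])=[O:1]>>C[S:7][O:1][CH2:2][C:3](c1cccc(F)c1)=[CH2:6]`. As drawn, from left to right, this step is a [2,3]-sigmatropic rearrangement of an allylic sulfoxide or selenoxide (the Mislow-Evans type).

What sits on the sulfur in the reactant? You see S7 carrying three groups: a methyl group, the oxygen O1 drawn with a double bond, and the methylene carbon C6. The sulfur is drawn with a defined configuration, so this molecule is one of two mirror forms. And what sits next to that methylene carbon? C6 is joined to C3, and C3 has two further partners: the terminal methylene C2, held by a double bond, and a phenyl ring. That ring carries a fluorine meta to the ring carbon bonded to C3. The chain reads S7, C6, C3, C2, with O1 attached at the sulfur end and C2 as the free methylene end.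

Which bonds change? Count them with me: one forms, one breaks, and three change their order. C2-O1 forms, joining the oxygen to the terminal methylene. C6-S7 breaks, and the sulfur is lost from C6. C3-C6 rises to a double bond, C2-C3 drops to a single bond, and S7-O1 drops to a single bond. At the transition state the reacting atoms O1, S7, C6, C3 and C2 form a ring of five atoms. The methyl group on S7 and the fluorophenyl ring on C3 stay attached where they are drawn.

What is new in the product? It is a sulfenate ester: S7 now bears two groups, the methyl group and O1, while O1 also bears C2, and C6 is the terminal methylene on C3. Its sulfur carries no mark of configuration.

B3LYP-D3(BJ)/def2-SVP, gas phase, for energies, geometries and harmonic frequencies alike; in this class one molecule passes through the saddle point, and both barriers count from the reactant at its lowest located minimum. The energy that vibrations keep at absolute zero, the zero-point energy, differs between starting point and saddle point: that difference is added. The barrier goes from 12.2 kcal/mol in electronic energy to 11.4 kcal/mol with zero-point energy: by -0.8 kcal/mol. In the 114 reactions counted for this class the median correction is -0.7 kcal/mol, four in five from -1.0 kcal/mol to -0.5 kcal/mol. Taking 0.7 kcal/mol off the electronic barrier of each of these reactions gave the one with zero-point energy to within 0.3 kcal/mol in at least four cases in five: the margin to keep. What the median correction gives here, 11.5 kcal/mol, misses the computed 11.4 kcal/mol by 0.1 kcal/mol: inside the margin. With the geometries unchanged, a better level, ωB97M-V/def2-TZVP, gives this step an electronic barrier of 24.9 kcal/mol.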